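`C[C:9]1=[CH:3]C[CH:5]=[CH:6]1.FC(F)(F)[CH:4]=[O:7]>>C[C:9]1=[CH:6][C@H:5]2C[C@@H:3]1[C@@H:4](C(F)(F)F)[O:7]2`

`COC(=O)[C:9]1=[CH:3]C[CH:5]=[CH:6]1.FC(F)(F)[CH:4]=[O:7]>>COC(=O)[C:9]1=[CH:6][C@H:5]2C[C@@H:3]1[C@@H:4](C(F)(F)F)[O:7]2`

The two reactions drawn here belong to one class: read from left to right, each is a hetero-Diels-Alder reaction of a diene with a heterodienophile.

Both reactions share the same heterodienophile, trifluoroacetaldehyde, `[O:7]=[CH:4]C(F)(F)F`, in which C4 carries the trifluoromethyl group and is double-bonded to O7. Both dienes also share one carbon skeleton, a cyclopentadiene ring. This ring holds two double bonds, C3-C9 and C6-C5, linked through C9-C6, and an unlabelled methylene carbon closes the ring between C3 and C5. C3 and C5 are the two ends of the diene. In the methyl member and the methoxycarbonyl member alike, two bonds form, C3-C4 and C5-O7, and the drawing shows no bond breaking outright. C4-O7 drops to a single bond. C3-C9 drops to a single bond, C6-C5 drops to a single bond, and C9-C6 rises to a double bond. The one group that is changed stands on C9: a methyl group in the methyl member, a methoxycarbonyl group in the methoxycarbonyl member. C9 is an inner carbon of the diene and takes part in neither new bond. It is directly bonded to C3, an atom that gains a new bond. Each product is a bridged bicycle with C3 and C5 as its bridgeheads. Three bridges join them: the methylene carbon, the pair C4 and O7, and the pair C9 and C6. The trifluoromethyl group stays on C4, and the changed group stays on C9.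

No structure is optimised anew for either level: the geometries are those of B3LYP-D3(BJ)/def2-SVP; two barriers that lie 1.0 kcal/mol or less apart count as too close to call; a barrier means, for both members, the height above the separated molecules; the kind of energy and the medium stay the same throughout: electronic energy, in the gas phase. For the methyl member the barrier at B3LYP-D3(BJ)/def2-SVP is 3.8 kcal/mol, for the methoxycarbonyl member it is 6.9 kcal/mol; between the two lies a gap of 3.1 kcal/mol, the methyl member being the lower. At ωB97M-V/def2-TZVP one finds a barrier of 8.4 kcal/mol for the methyl member and of 12.2 kcal/mol for the methoxycarbonyl member: the two lie 3.8 kcal/mol apart, and the methyl member has the lower barrier. With the change of level the methyl member's barrier moves by +4.6 kcal/mol and the methoxycarbonyl member's by +5.3 kcal/mol: the gap (the methoxycarbonyl member's barrier less the methyl member's) goes from +3.1 kcal/mol to +3.8 kcal/mol and so moves by 0.7 kcal/mol. Taking the counted pairs of the class together, 509 pairs of 516 reactions, a single barrier moves by a median of 5.1 kcal/mol, the gap of a pair by a median of 0.5 kcal/mol, signs left aside; eight of ten gaps keep within 0.9 kcal/mol; 357 of the pairs have a gap that is called at B3LYP-D3(BJ)/def2-SVP: at ωB97M-V/def2-TZVP the order is kept in 331 of these, turned round in 1 and too close to call in 25; this pair is one of those counted. When a further pair of the class is taken up, the gap at B3LYP-D3(BJ)/def2-SVP stands for the gap at ωB97M-V/def2-TZVP, give or take 0.9 kcal/mol in eight cases of ten; a barrier by itself moves by 5.1 kcal/mol in the median, at least twice as far as a gap (0.5 kcal/mol); these numbers leave aside how near either level comes to the truth. For this pair the gap's move is 0.7 kcal/mol: within the 0.9 kcal/mol of eight in ten; the pair's order holds: the methyl member has the lower barrier at B3LYP-D3(BJ)/def2-SVP and at ωB97M-V/def2-TZVP.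

How often such an estimate holds was counted on some computed cases of the class; for further cases it may hold less often.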